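The open chain carries an aldehyde at one end and an imidate at the other, joined through an oxygen atom and a methylene group: `[H]/[N:7]=[CH:4]/OC[CH:2]=[O:9]>>C1[O+]=[CH:4][NH:7][C-:2]1[OH:9]`. The product is a five-membered ring drawn with an oxonium oxygen and a carbanion carbon that bears a hydroxyl group. As drawn, N7-C2 forms, O9-H2 forms and C2-H2 breaks.

The IAO charges on the named atoms, at B3LYP-D3(BJ)/def2-SVP, in e, each at the reactant end of the path, at the transition state and at the product end: C4 0.22, 0.17, 0.09; N7 -0.49, -0.20, -0.17; C2 0.27, 0.01, -0.06; H2 0.09, 0.32, 0.36; O9 -0.37, -0.67, -0.53.

O9 is the carbonyl oxygen of the aldehyde and ends as the oxygen of the hydroxyl group. In the calculation, O9 is more negative at the transition state than at either end of the path: by 0.30 e than at the reactant end, by 0.14 e than at the product end.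

N7 is the imine nitrogen, which carries one hydrogen and is drawn with a double bond to C4. The computed charges show that on the way to the transition state N7 has become more positive by 0.29 e: the largest such shift among the named atoms.

Again reactant end, transition state, product end of the path: the Wiberg orders (IAO basis, at B3LYP-D3(BJ)/def2-SVP) of the bonds that change: N7-C2 0.02, 0.98, 1.11; O9-H2 0.08, 0.32, 0.86; C2-H2 0.89, 0.53, 0.00; N7-C4 1.87, 1.48, 1.44; C2-O9 1.94, 1.10, 0.99; as drawn, the bond from C4 to the unlabelled oxygen also changes, from single to double.

N7-C2 is the bond that closes the ring, and O9-H2 is the bond that places the former aldehyde hydrogen on the oxygen. According to the bond orders, of the bonds that form or break, N7-C2, which forms, has come furthest at the transition state, 88% of its change in bond order, and O9-H2, which forms, least, 31%.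

The transition state has a single imaginary frequency of 1783i cm-1; of the stretching of the three forming and breaking bonds in that mode O9-H2 makes up the largest share, 75%.

Added up over the changing bonds that end at one atom, the Wiberg orders at the reactant end of the path, at the transition state and at the product end come to: O9 (O9-H2 and C2-O9): 2.02, 1.42, 1.85, lowest at the transition state; N7 (N7-C2 and N7-C4): 1.89, 2.46, 2.55, at the transition state neither lowest nor highest by as much as 0.10.

Where a labelled atom with two or more changing bonds is more negative at the transition state than at either end of the path, the sum of these bonds' orders is lowest at the transition state, by 0.10 or more against both ends, in 95 of every 100 such atoms in the steps computed for this set as this one was, neither lowest nor highest by that much in 5, and highest in 0; O9 belongs to the 95 with the lowest sum at the transition state.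

For this ring closure with its transfer of H2, the calculation gives a barrier in electronic energy above the minimum at the reactant end of the path at ωB97M-V/def2-TZVP//B3LYP-D3(BJ)/def2-SVP in the gas phase that comes to 86.7 kcal/mol.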